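Student: Which bonds have to be made and broken in `C[C:7]1=[CH:1][C@H:6](Oc2ccccc2)[O:8]1>>C[C:7](/[CH:1]=[CH:6]/Oc1ccccc1)=[O:8]`?

Tutor: O8-C6 breaks, and no bond forms between atoms that were unbonded in the reactant. As drawn, from left to right, this step is a four-electron ring opening of a 2H-oxete. The reactant is a four-membered ring of C7, C1, C6 and O8, drawn with its double bond between C7 and C1. C7 carries a methyl group, and C1 carries one hydrogen. C6 carries one hydrogen and a phenoxy group, and it is a drawn stereocentre. O8 is the ring oxygen, bonded to both C6 and C7. Across the step, O8-C7 rises to a double bond, C1-C6 rises to a double bond, and C7-C1 drops to a single bond. The product is an open chain with a ketone at one end and an aryl ether oxygen at the other. C7, with its methyl group and O8, forms an acetyl group on C1. The new alkene is drawn E, with the acetyl group on C1 and the phenoxy group on C6.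

Nothing was optimised in a solvent model: the gas-phase geometries are kept, and the energy in such a model is computed on them as they are; the level is B3LYP-D3(BJ)/def2-SVP throughout, and the kind of energy is electronic; barriers are heights above the reactant at its lowest located minimum. The barrier of this step is 12.6 kcal/mol in a conductor-like polarizable continuum model of acetonitrile, 13.1 kcal/mol in the SMD (solvation model based on density) continuum model of acetonitrile, a shift of +0.5 kcal/mol with the change of model. Among the steps counted for the class, 318 in all, the barrier shifts by a median of +0.3 kcal/mol, in eight of ten steps by +0.1 kcal/mol to +0.5 kcal/mol; this step is one of the counted; it lies at the upper edge of that span. When a further step of the class is taken up, to get the barrier in the SMD model of acetonitrile, add 0.3 kcal/mol to the one in the conductor-like model of acetonitrile; the margin that goes with the estimate is 0.2 kcal/mol (so far does the span reach from its median); such a margin leaves each model's own error aside; at 0.2 kcal/mol the margin is over half of the median's 0.3 kcal/mol: the rule says which way the barrier shifts rather than how far. With this step's own numbers the rule reads 12.6 kcal/mol plus 0.3 kcal/mol, or 12.9 kcal/mol; in the SMD model of acetonitrile the calculation finds 13.1 kcal/mol, and that leaves 0.2 kcal/mol, inside the margin; without the 0.3 kcal/mol of the rule the gap is 0.5 kcal/mol.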